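Start with the ring of atoms in which the bonds change, and for that you need the reaction in front of you: `CC(C)/[CH:6]=[S+:9]/[O-:3].C/[CH:2]=[CH:8]/C(F)(F)F>>CC(C)[C@H:6]1[S:9][O:3][C@H:8](C(F)(F)F)[C@H:2]1C`. Which atoms are they? Walk round: C6, S9, O3, C8, C2, and back to C6. At the transition state these reacting atoms form a ring of five atoms, and its shape is endo. Endo and exo go by the alkene's methyl group here, and not by its trifluoromethyl group. The step drawn here, read from left to right, is a 1,3-dipolar cycloaddition of a sulfine (a thiocarbonyl oxide) to an alkene.

Now read the left side. C6 carries the isopropyl group and a double bond to S9, and S9, with its positive charge, is bonded to O3, which bears the negative charge. In the alkene, C2 carries a methyl group, C8 carries the trifluoromethyl group, and the two share a double bond. What must happen? C6-C2 forms, O3-C8 forms, C6-S9 drops to a single bond and C2-C8 drops to a single bond. On the right you see a closed ring with sulfur and oxygen side by side and both formal charges gone.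

Where was this saddle point found? The saddle point and the minima on both sides were optimised at B3LYP-D3(BJ)/def2-SVP, and every other level you meet here is a single point on those geometries. Two questions stand open. How high is the barrier at each level? And how far does the number differ from level to level?

Barriers are counted from the separated molecules; unless something else is named they are given in electronic energy, in the gas phase, at B3LYP-D3(BJ)/def2-SVP. On the structures as optimised, the calculation arrives at a barrier in electronic energy above the separated molecules at B3LYP-D3(BJ)/def2-SVP in the gas phase that comes to 9.6 kcal/mol. Now take the next functional, which comes with two basis sets. The saddle point then carries a barrier in electronic energy above the separated molecules at M06-2X/6-311+G(d,p)//B3LYP-D3(BJ)/def2-SVP in the gas phase that comes to 14.6 kcal/mol. The second basis set of that pair brings a barrier in electronic energy above the separated molecules at M06-2X/def2-TZVP//B3LYP-D3(BJ)/def2-SVP in the gas phase that comes to 21.3 kcal/mol. The last functional comes with three basis sets. With the opening one you meet a barrier in electronic energy above the separated molecules at ωB97X-D/def2-SVP//B3LYP-D3(BJ)/def2-SVP in the gas phase that comes to 14.5 kcal/mol. Beside it stands a barrier in electronic energy above the separated molecules at ωB97X-D/6-311+G(d,p)//B3LYP-D3(BJ)/def2-SVP in the gas phase that comes to 18.3 kcal/mol. The third basis set brings a barrier in electronic energy above the separated molecules at ωB97X-D/def2-TZVP//B3LYP-D3(BJ)/def2-SVP in the gas phase that comes to 24.8 kcal/mol.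

What lies between the two sides of the reaction? Begin again with the geometry's own level, which has a reaction energy in electronic energy between the separate, relaxed molecules of the two sides at B3LYP-D3(BJ)/def2-SVP in the gas phase that comes to -42.7 kcal/mol. Then comes a reaction energy in electronic energy between the separate, relaxed molecules of the two sides at M06-2X/6-311+G(d,p)//B3LYP-D3(BJ)/def2-SVP in the gas phase that comes to -45.6 kcal/mol. Its partner is a reaction energy in electronic energy between the separate, relaxed molecules of the two sides at M06-2X/def2-TZVP//B3LYP-D3(BJ)/def2-SVP in the gas phase that comes to -34.4 kcal/mol. For the last functional you have a reaction energy in electronic energy between the separate, relaxed molecules of the two sides at ωB97X-D/def2-SVP//B3LYP-D3(BJ)/def2-SVP in the gas phase that comes to -48.1 kcal/mol. Next stands a reaction energy in electronic energy between the separate, relaxed molecules of the two sides at ωB97X-D/6-311+G(d,p)//B3LYP-D3(BJ)/def2-SVP in the gas phase that comes to -39.9 kcal/mol. The third entry is a reaction energy in electronic energy between the separate, relaxed molecules of the two sides at ωB97X-D/def2-TZVP//B3LYP-D3(BJ)/def2-SVP in the gas phase that comes to -29.0 kcal/mol.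

And the shifts against the geometry's own level? Take them in the same order. In electronic energy in the gas phase, the change from B3LYP-D3(BJ)/def2-SVP to M06-2X/6-311+G(d,p)//B3LYP-D3(BJ)/def2-SVP raises the barrier, counted from the separated molecules, by 5.0 kcal/mol. Staying with that functional, in electronic energy in the gas phase, the change from B3LYP-D3(BJ)/def2-SVP to M06-2X/def2-TZVP//B3LYP-D3(BJ)/def2-SVP raises the barrier, counted from the separated molecules, by 11.7 kcal/mol. Turning to the last functional, in electronic energy in the gas phase, the change from B3LYP-D3(BJ)/def2-SVP to ωB97X-D/def2-SVP//B3LYP-D3(BJ)/def2-SVP raises the barrier, counted from the separated molecules, by 4.9 kcal/mol. With its next basis set, in electronic energy in the gas phase, the change from B3LYP-D3(BJ)/def2-SVP to ωB97X-D/6-311+G(d,p)//B3LYP-D3(BJ)/def2-SVP raises the barrier, counted from the separated molecules, by 8.7 kcal/mol. And with its third, in electronic energy in the gas phase, the change from B3LYP-D3(BJ)/def2-SVP to ωB97X-D/def2-TZVP//B3LYP-D3(BJ)/def2-SVP raises the barrier, counted from the separated molecules, by 15.2 kcal/mol.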